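In the reaction `COC(=O)[C:8]#[N+:2][S-:5].c1coc([C:9]2=[CH:7]CCC2)c1>>COC(=O)[C:8]1=[N:2][S:5][C@:9]2(c3ccco3)CCC[C@H:7]12`, a methyl ester group sits on C8 of the nitrile sulfide and a furan ring on C9 of the cyclopentene. As drawn, from left to right, this step is a 1,3-dipolar cycloaddition of a nitrile sulfide to an alkene. In the nitrile sulfide, C8 is triple-bonded to N2, which bears a formal positive charge, and N2 is bonded to S5, which bears a formal negative charge and has no other neighbour. In the cyclopentene, a double bond joins C9 to C7, and three methylene groups complete the ring. C7 carries one hydrogen, while C9 carries none. The furan ring is bound to C9 through the ring carbon next to its oxygen. The product side holds a single molecule with no formal charge. Two bonds form: C8-C7 and S5-C9. No bond is gone outright. C7-C9 drops to a single bond, and C8-N2, a triple bond in the reactant, is drawn as a double bond in the product. The product has two five-membered rings that share one bond. That shared bond is C7-C9. The ring that is new contains C8, N2, S5, C9 and C7; the other is the former cyclopentene ring. C9 is now bonded to S5, C7, the furan ring and a methylene group. C7 is bonded to C8, C9, a methylene group and its hydrogen. C8 is bonded to N2, C7 and the carbonyl carbon of the ester group. C9 and C7 are drawn with defined configuration. All energies are electronic energies in the gas phase; by reaction energy is meant the difference between the separate, relaxed molecules of the two sides; one set of geometries, optimised at B3LYP-D3(BJ)/def2-SVP, serves both levels. For this step the calculation gives a reaction energy of -45.9 kcal/mol at B3LYP-D3(BJ)/def2-SVP and of -42.1 kcal/mol at B3LYP-D3(BJ)/def2-TZVP: a shift of +3.8 kcal/mol. In this class, with 792 steps counted, the shift has a median of +3.6 kcal/mol, eight of ten from +2.7 kcal/mol to +4.7 kcal/mol; this step is among those counted and lies inside that span. With a further step of this class in hand, its reaction energy at B3LYP-D3(BJ)/def2-SVP plus 3.6 kcal/mol stands for the one at B3LYP-D3(BJ)/def2-TZVP, give or take 1.1 kcal/mol, as far as that span reaches from the median; that margin is on the change of level alone. Worked on this step, -45.9 kcal/mol plus 3.6 kcal/mol makes -42.3 kcal/mol; the calculation at B3LYP-D3(BJ)/def2-TZVP has -42.1 kcal/mol, 0.2 kcal/mol away, inside the margin. For steps much like this one the more reliable ωB97M-V/def2-TZVP puts the reaction energy about 12 kcal/mol lower than B3LYP-D3(BJ)/def2-TZVP does, which would make it about -54 kcal/mol for this step.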